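`CC(=O)c1ccc([CH2:1][C:2](=[O:6])[N-:9][Br:7])cc1`

Let us start at the board with the atoms around the reacting centre. C1 is a methylene carbon, bonded to a benzene ring on one side and to C2 on the other. C2 is a carbonyl carbon: it holds O6 by a double bond and N9 by a single bond. N9 bears the formal negative charge and carries Br7. The benzene ring also has an acetyl group, on the ring carbon opposite the one that holds C1. Here is the whole step with its labels: `CC(=O)c1ccc([CH2:1][C:2](=[O:6])[N-:9][Br:7])cc1>>CC(=O)c1ccc([CH2:1][N:9]=[C:2]=[O:6])cc1.[Br-:7]`.

As drawn, from left to right, this step is a Hofmann rearrangement of an N-haloamide anion to an isocyanate and a halide ion.

On the right-hand side we have `CC(=O)c1ccc([CH2:1][N:9]=[C:2]=[O:6])cc1`, where N9 is bonded to C1 and to C2, and C2 has a double bond to N9 and another to O6. Br7 stands alone as `[Br-:7]`. Reading the two sides against each other, C1-N9 forms, C1-C2 breaks and N9-Br7 breaks. C2-N9 rises to a double bond. So C1 trades C2 for N9 as its partner, and N9 trades Br7 for C1.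

Two conventions go on the board. Energies are given in electronic energy at B3LYP-D3(BJ)/ma-def2-SVP (with p functions on hydrogen) in a conductor-like polarizable continuum model of water, unless something else is named, and a barrier is counted from the minimum at the reactant end of the path; the geometries were optimised in that medium too. The charges are IAO charges and the bond orders are of Wiberg's kind, in the IAO basis.

Now we follow C1, N9 and Br7 along the path, from the reactant end: at 1% of the stretch of the path in which the bonds change the electronic energy at B3LYP-D3(BJ)/ma-def2-SVP (with p functions on hydrogen) in a conductor-like polarizable continuum model of water is 5.2 kcal/mol above the minimum at the reactant end of the path, with C1-N9 at 2.34 Å (bond order 0.04), C1-C2 at 1.59 Å (0.86), N9-Br7 at 2.14 Å (0.83).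

Where does the transition state lie for the bonds at C1 and N9? The transition state comes at 39% of the stretch of the path in which the bonds change.

How high is the saddle point that C1, N9 and Br7 share? The climb comes out as a barrier of 15.5 kcal/mol in electronic energy above the minimum at the reactant end of the path at B3LYP-D3(BJ)/ma-def2-SVP (with p functions on hydrogen) in a conductor-like polarizable continuum model of water. Beside it stands a barrier of 19.8 kcal/mol in electronic energy above the minimum at the reactant end of the path at ωB97M-V/def2-TZVP//B3LYP-D3(BJ)/ma-def2-SVP (with p functions on hydrogen) in a conductor-like polarizable continuum model of water.

How far have the bonds at C1 and N9 come at that saddle point? The three forming and breaking bonds have made 45% of their change in bond order at the transition state, on average: by that measure (under 40% early, over 60% late) it is central; where it lies on the way, in per cent of the stretch, is another measure.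

Do N9-Br7 and C1-N9 change together or one after the other? Along the path C1-N9 lags behind N9-Br7. Along the path the bonds change in one stage.

Where in the stretch does each of C1-N9, C1-C2 and N9-Br7 reach its midpoint? N9-Br7 reaches half of its change at 32% of the stretch of the path in which the bonds change, C1-C2 reaches half of its change at 42% of that stretch, and C1-N9 reaches half of its change at 58% of that stretch.

Now we look again at C1, N9 and Br7: at 51% of the stretch of the path in which the bonds change the electronic energy at B3LYP-D3(BJ)/ma-def2-SVP (with p functions on hydrogen) in a conductor-like polarizable continuum model of water is 12.2 kcal/mol above the minimum at the reactant end of the path, with C1-N9 at 2.03 Å (bond order 0.41), C1-C2 at 1.92 Å (0.32), N9-Br7 at 2.70 Å (0.12).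

The point at 51% of that stretch is not the path's end: its energy stands 52.1 kcal/mol above the minimum at the product end of the path. For the whole step, the calculation finds a -39.9 kcal/mol reaction energy in electronic energy between the minima at the two ends of the path at B3LYP-D3(BJ)/ma-def2-SVP (with p functions on hydrogen) in a conductor-like polarizable continuum model of water.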